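Reading `C/[CH:8]=[CH:9]/[CH:6]=[CH:1]\[C:5](C1CCC1)=[C:4]=O>>C[C@H:8]1[CH:9]=[CH:6][CH:1]=[C:5](C2CCC2)[C:4]1=O` from left to right, one bond has to be made, C4-C8, and none is drawn as broken. C5-C1 rises to a double bond, and C6-C9 rises to a double bond. C4-C5 drops to a single bond, C1-C6 drops to a single bond, and C9-C8 drops to a single bond. C4 becomes the ketone carbon, C8 carries the methyl group and C5 carries the cyclobutyl group. The step drawn here, read from left to right, is a six-electron ring closure of a dienylketene to a cyclohexa-2,4-dienone.

How high is the barrier to this closure, and what exactly does that number count? Does it stay put when the kind of energy changes, and when the level changes while the geometries stay as they are?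

Unless something else is named, an energy here is an electronic energy at ωB97M-V/def2-TZVP on geometries from B3LYP-D3(BJ)/def2-SVP in the gas phase, and a barrier is counted from the reactant at its lowest located minimum. The closure then faces a barrier in electronic energy above the reactant at its lowest located minimum at ωB97M-V/def2-TZVP//B3LYP-D3(BJ)/def2-SVP in the gas phase that comes to 11.4 kcal/mol. Bare electronic energy is only the starting kind. Next in line stands a barrier in electronic energy with zero-point energy above the reactant at its lowest located minimum at ωB97M-V/def2-TZVP//B3LYP-D3(BJ)/def2-SVP in the gas phase that comes to 11.2 kcal/mol. For enthalpy the calculation has a barrier in enthalpy above the reactant at its lowest located minimum at ωB97M-V/def2-TZVP//B3LYP-D3(BJ)/def2-SVP in the gas phase that comes to 10.4 kcal/mol. Free energy comes after that, with a barrier in free energy (harmonic, 1 atm) above the reactant at its lowest located minimum at ωB97M-V/def2-TZVP//B3LYP-D3(BJ)/def2-SVP in the gas phase that comes to 13.1 kcal/mol. Over the same change of kind, going from electronic energy to free energy (harmonic, 1 atm) at B3LYP-D3(BJ)/def2-SVP in the gas phase raises the barrier, counted from the reactant at its lowest located minimum, by 1.7 kcal/mol.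

The treatment of low modes after Grimme gives each vibration an entropy between that of a harmonic oscillator and that of a free rotor, closer to the rotor the softer the vibration, while zero-point energy and enthalpy stay harmonic. With it the step shows a barrier in free energy (low modes after Grimme, 1 atm) above the reactant at its lowest located minimum at ωB97M-V/def2-TZVP//B3LYP-D3(BJ)/def2-SVP in the gas phase that comes to 12.5 kcal/mol. Alongside this, going from electronic energy to free energy (low modes after Grimme, 1 atm) at B3LYP-D3(BJ)/def2-SVP in the gas phase raises the barrier, counted from the reactant at its lowest located minimum, by 1.1 kcal/mol.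

The standard state is the last choice of this kind. In the harmonic treatment, the other standard state gives a barrier in free energy (harmonic, 1 M) above the reactant at its lowest located minimum at ωB97M-V/def2-TZVP//B3LYP-D3(BJ)/def2-SVP in the gas phase that comes to 13.1 kcal/mol. With the low modes treated after Grimme, the same switch gives a barrier in free energy (low modes after Grimme, 1 M) above the reactant at its lowest located minimum at ωB97M-V/def2-TZVP//B3LYP-D3(BJ)/def2-SVP in the gas phase that comes to 12.5 kcal/mol.

Now the level, on unchanged geometries. With the saddle point and the minima on both sides kept as optimised at B3LYP-D3(BJ)/def2-SVP, the barrier in electronic energy above the reactant at its lowest located minimum in the gas phase comes to 8.7 kcal/mol at B3LYP-D3(BJ)/def2-SVP, 11.2 kcal/mol at M06-2X/6-311+G(d,p), 7.7 kcal/mol at PBE0-D3(BJ)/def2-SVP and 11.4 kcal/mol at ωB97M-V/def2-TZVP. Taking the others in turn, set against B3LYP-D3(BJ)/def2-SVP, M06-2X/6-311+G(d,p)//B3LYP-D3(BJ)/def2-SVP raises the barrier, counted from the reactant at its lowest located minimum, by 2.5 kcal/mol, both in electronic energy in the gas phase. In the same manner, set against B3LYP-D3(BJ)/def2-SVP, PBE0-D3(BJ)/def2-SVP//B3LYP-D3(BJ)/def2-SVP moves the barrier, counted from the reactant at its lowest located minimum, by 1.0 kcal/mol, which counts as about the same, both in electronic energy in the gas phase.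

The step carries a reaction energy of -30.9 kcal/mol in electronic energy between the minima at the two ends of the path at ωB97M-V/def2-TZVP//B3LYP-D3(BJ)/def2-SVP in the gas phase. The closure shows a reaction energy of -30.5 kcal/mol in electronic energy between the minima at the two ends of the path at B3LYP-D3(BJ)/def2-SVP in the gas phase.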